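`c1ccc(CN[CH2:3][C@@H:1]2[O:5][C@@H:8]([c:6]3cccc[cH:2]3)[CH2:4][O:7][CH2:9]2)cc1`

The ring we watch runs C1, C9, O7, C4, C8, O5 and back to C1, with its oxygens O5 and O7 facing each other across it. Here is the whole molecule: `c1ccc(CN[CH2:3][C@@H:1]2[O:5][C@@H:8]([c:6]3cccc[cH:2]3)[CH2:4][O:7][CH2:9]2)cc1`. No bond forms or breaks: this is a 1,4-dioxane ring moving out of its chair. We start by marking what the ring carries. C9 and C4 are methylene carbons, and O7 lies between them. C1 and C8 each hold a substituent, and both are bonded to O5, which places the two substituents on ring positions either side of that oxygen. On C1 hangs the methylene C3, which leads to a secondary amine nitrogen and on to a benzyl group, ending in a phenyl ring of its own. On C8 sits a phenyl ring attached directly through C6, with C2 as a ring carbon bonded to C6. The origin of structures and energies is a neural network potential, OrbMol v2.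

The drawing gives us the connections and the configuration at C1 and C8, and it leaves the shape open. Which way do C3 and C6 stand in the chair we begin from? What shape does the ring go over to? Does the phenyl ring on C8 sit still meanwhile? How deep is the pucker along the way? How much energy lies between the start and the top, and where does the step end?

We take the shapes first. C3 on C1 is equatorial and C6 on C8 is axial in the starting chair. The path starts from this chair, which need not be the lower one. From the chair the ring moves to a twist-boat. A turn about C8-C6 comes with the motion. The ring's puckering amplitude is 0.57 Å in the chair, 0.58 Å at the top and 0.74 Å in the twist-boat.

Now we write the energies on the board beside those shapes. The potential approximates ωB97M-V/def2-TZVPD. We fix our zero before we draw the profile. The zero is the starting minimum, with gas-phase electronic energy. The path passes over a saddle point 10.4 kcal/mol above the start. The path was followed from one initial conformer. The step ends 7.9 kcal/mol above its start. At the far end of the profile we read a barrier of 2.5 kcal/mol for the way back. The step ends short of the opposite chair, which was left out.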